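Which bonds have to be made and broken in `[CH:7]#[N+:4][NH-:2].C1C[C:8](=[O:6])CCO1>>C1C[C:8]2(CCO1)[NH:2][N:4]=[CH:7][O:6]2`, and at which atoms?

The step drawn here, read from left to right, is a 1,3-dipolar cycloaddition of a nitrile imine to a carbonyl group.

Two bonds have to be made, C7-O6 and N2-C8. No pair of atoms loses its link entirely: C7-N4 drops from a triple bond to a double bond, and O6-C8 drops to a single bond.

The nitrile imine `[CH:7]#[N+:4][NH-:2]` is an open chain of three heavy atoms. C7 is its carbon end and carries one hydrogen. N4 is the central nitrogen, with a formal positive charge. N2 is the nitrogen end, with one hydrogen and a formal negative charge.

The ketone `[O:6]=[C:8]1CCOCC1` is a six-membered ring with one ring oxygen, which stands opposite the carbonyl carbon C8. O6 is the carbonyl oxygen.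

The product `[CH:7]1=[N:4][NH:2][C:8]2(CCOCC2)[O:6]1` is a single neutral molecule with a new five-membered ring made up of C7, O6, C8, N2 and N4. C8 is a spiro atom, shared by this new ring and the six-membered ring. It has four single bonds, where the ketone has a carbon with three neighbours. O6 goes from one neighbour to two, and C7 and N2 each go from two neighbours to three. The formal charges on N4 and N2 are gone.

Throughout this class two molecules become one; the geometries, the harmonic frequencies and the energies all come from one level, B3LYP-D3(BJ)/def2-SVP in the gas phase; both reaction energies are taken between the separate, relaxed molecules of the two sides, the reactant side's energy being taken off the product side's; free energies are for ideal gases at 298.15 K, each species at 1 atm. The correction of this step is +18.7 kcal/mol: its reaction energy is -50.9 kcal/mol in electronic energy and -32.2 kcal/mol in free energy. The entropy term alone comes to +14.5 kcal/mol: the product is one molecule where two moved and turned freely, and that motion is now vibration; zero-point energy and thermal enthalpy make up the other +4.2 kcal/mol of the correction. For the 22,021 computed steps of whatever class in which two molecules become one, the largest with 28 non-hydrogen atoms, +18.1 kcal/mol is the median correction, and from +16.1 kcal/mol to +19.7 kcal/mol lie four in five; so a step of no known class is estimated by its electronic reaction energy plus 18.1 kcal/mol, with 2.0 kcal/mol as the margin. That count is mostly of cycloadditions, though, and a whole class of any kind can lie outside its margin, often at about 15 kcal/mol. In this class by itself 67 steps are counted: a median correction of +19.0 kcal/mol, with four in five from +17.7 kcal/mol to +20.1 kcal/mol; this step lies inside that range. To estimate the reaction energy in free energy of a further step of this class, add 19.0 kcal/mol to its electronic reaction energy and allow 1.3 kcal/mol (how far that range reaches from its median); such a margin covers the correction alone and says nothing of how accurate either reaction energy is. For this step the count of molecules alone leads to -32.8 kcal/mol, the calculation to -32.2 kcal/mol: a gap of 0.6 kcal/mol, inside the count's margin of 2.0 kcal/mol. By the class's rule the estimate is -50.9 kcal/mol plus 19.0 kcal/mol, or -31.9 kcal/mol: a gap of 0.3 kcal/mol to the computed -32.2 kcal/mol, inside that rule's margin of 1.3 kcal/mol; here the class's rule comes nearer.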